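Student: What happens, bond by bond, when this azide meets this nitrile, and how high is the climb?

Tutor: Begin with the groups on the reacting atoms. Partner A is `[N-:9]=[N+:3]=[N:1]c1ccc(C(F)(F)F)cc1`, which bears N1, N3 and N9, and partner B is `[N:7]#[C:2]C(F)(F)F`, which bears C2 and N7. N1 sits directly on a benzene ring, and that ring bears a trifluoromethyl group para to N1. C2 carries a trifluoromethyl group of its own. N9 and N7 are the terminal nitrogens of their chains, with no substituent on either. The whole change as drawn is `FC(F)(F)c1ccc([N:1]=[N+:3]=[N-:9])cc1.FC(F)(F)[C:2]#[N:7]>>FC(F)(F)c1ccc(-[n:1]2[n:3][n:9][n:7][c:2]2C(F)(F)F)cc1`.

The step drawn here, read from left to right, is a 1,3-dipolar cycloaddition of an organic azide to a nitrile.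

The product holds a five-membered ring. Its new bonds are N1-C2 and N9-N7. So ask: how long are these two contacts at the saddle point, how far has each come, and does the change run in one stage or in several?

The optimised saddle point has 1.91 Å for N1-C2 and 2.10 Å for N9-N7 at the transition state. The product end of the path has N1-C2 at 1.36 Å at the product end of the path and N9-N7 at 1.35 Å. Bond orders are Wiberg bond orders in the IAO basis and charges are IAO charges, at B3LYP-D3(BJ)/def2-SVP. Measured that way, the saddle point has N1-C2 with a bond order of 0.42 at the transition state and N9-N7 with a bond order of 0.35. Within the partners, the same structure has N3-N9 with a bond order of 2.16 and C2-N7 with a bond order of 2.46. The two forming bonds have made 30% of their change in bond order on average, and the transition state is early. As for the stages, along the path the bonds change in one stage.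

Which partner gives electrons? In the calculation, partner A has given up 0.12 e of charge at the transition state, and partner B has taken up 0.12 e of charge at the transition state.

Energies enter here. Energies are given in free energy (harmonic, 1 atm) at ωB97M-V/def2-TZVP//B3LYP-D3(BJ)/def2-SVP in the gas phase, unless something else is named, and a barrier is counted from the complex of the two partners. Turning to the frontier orbitals, the gap from the HOMO of partner B to the LUMO of partner A at B3LYP-D3(BJ)/def2-SVP, 9.0 eV, is larger than the gap from the HOMO of partner A to the LUMO of partner B at B3LYP-D3(BJ)/def2-SVP, 5.9 eV.

What does it cost to bend each partner into shape, and what comes back from their contact? Here, the 22.8 kcal/mol of electronic energy to distort partner A, the 10.5 kcal/mol of electronic energy to distort partner B and the electronic interaction energy of -17.2 kcal/mol between them add up to the barrier of 16.1 kcal/mol in electronic energy above the separated molecules at B3LYP-D3(BJ)/def2-SVP in the gas phase.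

How high is the climb from the complex? The calculation arrives at a 28.0 kcal/mol barrier in free energy (harmonic, 1 atm) above the complex of the two partners at ωB97M-V/def2-TZVP//B3LYP-D3(BJ)/def2-SVP in the gas phase.

And where does the step end? It closes with a reaction energy in free energy (harmonic, 1 atm) between the minima at the two ends of the path at ωB97M-V/def2-TZVP//B3LYP-D3(BJ)/def2-SVP in the gas phase that comes to -23.0 kcal/mol.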